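Student: When I quote the barrier of this ring closure, how much does the number depend on the level that I name with it?

Tutor: Let us begin with the bonds. In `C/[C:3](O)=[C:7](/N)C[CH:2]=[O:5]` two bonds have to be made: C7-C2 forms and C3-O5 forms. Along with them, C3-C7 drops to a single bond and C2-O5 drops to a single bond. C2 is the aldehyde carbon and O5 its oxygen. C3 carries the methyl and the hydroxyl group, C7 the amino group, and one methylene group joins C7 to C2. The whole step reads `C/[C:3](O)=[C:7](/N)C[CH:2]=[O:5]>>C[C@:3]1(O)[O:5][C@@H:2]2C[C:7]21N`. At the saddle point the four reacting atoms C7, C2, O5 and C3 form a ring of four atoms. In the product `C[C@:3]1(O)[O:5][C@@H:2]2C[C:7]21N` two rings share the bond between C2 and C7.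

The saddle point and the minima on both sides of it were optimised at B3LYP-D3(BJ)/def2-SVP in the gas phase. Every other level is a single point on those structures. That leaves open questions. Which way does the barrier move when the level changes, and by how much? How high is the climb at each level?

An energy needs a convention, and ours is this: unless something else is named, an energy here is an electronic energy at B3LYP-D3(BJ)/def2-SVP in the gas phase, and a barrier is counted from the minimum at the reactant end of the path.

Now the shifts, going through the levels one name after another. Start with the level that keeps the basis set of the geometry: in electronic energy in the gas phase, the change from B3LYP-D3(BJ)/def2-SVP to B3LYP/def2-SVP//B3LYP-D3(BJ)/def2-SVP moves the barrier, counted from the minimum at the reactant end of the path, by 0.2 kcal/mol, which counts as about the same. Next comes the first of the two levels with the other basis set: in electronic energy in the gas phase, the change from B3LYP-D3(BJ)/def2-SVP to M06-2X/def2-TZVP//B3LYP-D3(BJ)/def2-SVP moves the barrier, counted from the minimum at the reactant end of the path, by 1.0 kcal/mol, which counts as about the same. For the remaining level, in electronic energy in the gas phase, the change from B3LYP-D3(BJ)/def2-SVP to ωB97M-V/def2-TZVP//B3LYP-D3(BJ)/def2-SVP lowers the barrier, counted from the minimum at the reactant end of the path, by 2.5 kcal/mol.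

With the shifts in hand, you can take the barriers themselves in the same order of levels. The starting value that the calculation gives is a 66.6 kcal/mol barrier in electronic energy above the minimum at the reactant end of the path at B3LYP-D3(BJ)/def2-SVP in the gas phase. For the second level the calculation gives a 66.8 kcal/mol barrier in electronic energy above the minimum at the reactant end of the path at B3LYP/def2-SVP//B3LYP-D3(BJ)/def2-SVP in the gas phase. For the third it gives a 65.6 kcal/mol barrier in electronic energy above the minimum at the reactant end of the path at M06-2X/def2-TZVP//B3LYP-D3(BJ)/def2-SVP in the gas phase. For the fourth it gives a 64.1 kcal/mol barrier in electronic energy above the minimum at the reactant end of the path at ωB97M-V/def2-TZVP//B3LYP-D3(BJ)/def2-SVP in the gas phase.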